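The forecaster thought first of the carbonyl group, and it reasoned that this group would pull density out of the neighbouring vinyl group. The step as drawn is `F[C:3]([CH:4]=[CH2:5])=[CH2:9].CC(C)C(=O)[CH:6]=[CH2:1]>>CC(C)C(=O)[C@@H:6]1[CH2:9][C:3](F)=[CH:4][CH2:5][CH2:1]1`. The step drawn here, read from left to right, is a Diels-Alder reaction. Partner A is `[CH2:5]=[CH:4][C:3](=[CH2:9])F`, which bears C3, C4, C5 and C9, and partner B is `[CH2:1]=[CH:6]C(=O)C(C)C`, which bears C1 and C6.

The drawing alone settles the connectivity. Two bonds form, C5-C1 and C9-C6, and the ring of the product holds six atoms: C1, C5, C4, C3, C9 and C6. C3-C9 and C5-C4 each drop to a single bond, C4-C3 rises to a double bond, and C1-C6 drops to a single bond. The fluorine stands on C3, while the carbonyl group stands on C6 and carries an isopropyl group on its other side. The path discussed is exo and s-cis, with the oxygen of the carbonyl group on the same side of its bond to C6 as the double bond C1-C6.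

The forecaster judged C1 to be the most electrophilic site, and it reasoned that C6 would bond more reluctantly. The forecaster expected the fluorine to polarize partner A only slightly. The forecaster reasoned that C5-C1, joining two unsubstituted termini, should be well advanced at the saddle point. The bond to the substituted carbon of partner B, C9-C6, should remain the longer of the two. Both distances should still be long compared with a finished bond. The forecaster concluded that a product lying far downhill should go with an early transition state. For the barrier, the forecaster assumed that the s-cis arrangement would keep the conjugation of partner B and hold the barrier in check. The forecaster argued that the placement of the fluorine relative to the carbonyl group would be a less than ideal electronic pairing and would add a further cost.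

The calculation locates a saddle point with a single imaginary frequency of 455i cm-1, and the path has a single stage. The reacting atoms there form a ring of six atoms. At the end of that ring where two unsubstituted termini meet, the optimised structure has C5-C1 measuring 2.06 Å at the transition state. The forecast of 2.15 Å for C5-C1 is 0.09 Å longer than the calculated value and counts as a hit. At the opposite end of the ring, the geometry shows C9-C6 measuring 2.50 Å. The forecast of 2.40 Å for C9-C6 is 0.10 Å shorter than the calculated value and counts as a hit. For scale, the computed path offers C5-C1 measuring 1.54 Å at the product end of the path and C9-C6 measuring 1.54 Å.

Distances are one measure of progress, and the electronic structure offers another. By bond order is meant the Wiberg bond order in the IAO basis, by charge the IAO charge, at B3LYP-D3(BJ)/def2-SVP. The two new links stand at C5-C1 with a bond order of 0.46 at the transition state and C9-C6 with a bond order of 0.26. Within the framework of partner A, the saddle point has C4-C3 with a bond order of 1.32, C5-C4 with a bond order of 1.45 and C3-C9 with a bond order of 1.52. In partner B, the corresponding entry is C1-C6 with a bond order of 1.45. C5-C1 has made 45% of its change in bond order, and C9-C6 has made 26% of its change in bond order. The two forming bonds have made 35% of their change in bond order on average, with a synchronicity of 0.74 at the transition state. The blind forecast that the transition state would be early holds: the saddle point is early.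

The energies remain to be considered. The setting, unless another is named: enthalpy, ωB97M-V/def2-TZVP//B3LYP-D3(BJ)/def2-SVP, the gas phase, with a barrier measured from the separated molecules. Reaching the saddle-point geometry takes 18.9 kcal/mol of electronic energy to distort partner A into its transition-state shape at B3LYP-D3(BJ)/def2-SVP in the gas phase. Partner B asks for 9.4 kcal/mol of electronic energy to distort partner B into its transition-state shape at B3LYP-D3(BJ)/def2-SVP in the gas phase. The contact between the two comes to an electronic interaction energy of -17.7 kcal/mol between the two distorted partners at the transition state at B3LYP-D3(BJ)/def2-SVP in the gas phase. Across the whole step stands a -43.1 kcal/mol reaction energy between the separate, relaxed molecules of the two sides, in enthalpy at ωB97M-V/def2-TZVP//B3LYP-D3(BJ)/def2-SVP in the gas phase. The electronic climb comes to a barrier of 10.5 kcal/mol above the separated molecules, in electronic energy at B3LYP-D3(BJ)/def2-SVP in the gas phase. For the enthalpy, the calculation settles on a barrier of 18.2 kcal/mol above the separated molecules, in enthalpy at ωB97M-V/def2-TZVP//B3LYP-D3(BJ)/def2-SVP in the gas phase. The blind forecast of 19.5 kcal/mol for the barrier in enthalpy above the separated molecules at ωB97M-V/def2-TZVP//B3LYP-D3(BJ)/def2-SVP in the gas phase lies 1.3 kcal/mol over the calculated value and counts as a hit.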